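How near can somebody come to the barrier and the transition state of this step with nothing but the structures to go on?

Let us start with what the forecaster had in front of it: the structures, the bonds that change, the level, the medium and the question. It had no number from the calculation, neither an energy nor a length.

Here is the reaction as drawn: `CC[C:6]1=[CH:3][CH:2]=[CH:5][C@@H:9]1[SiH:8](C)C>>CC[C:6]1=[CH:9][C@@H:5]([SiH:8](C)C)[CH:2]=[CH:3]1`.

Read the left side atom by atom. A five-membered carbon ring holds C9, C6, C3, C2 and C5. C6 carries the ethyl group, and C9 carries the silicon atom Si8, which bears two methyl groups and a hydrogen. The ring double bonds stand at C3-C6 and C5-C2. On the right side Si8 sits on C5, the ring neighbour of C9, and the double bonds stand at C9-C6 and C2-C3. So Si8-C9 breaks and Si8-C5 forms. C9-C6 and C2-C3 rise to double bonds, while C5-C2 and C3-C6 drop to single bonds.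

The step drawn here, read from left to right, is a [1,5]-sigmatropic shift of a silyl group around a cyclopentadiene ring.

Now for the reasoning from those structures. The forecaster reasoned that a large silicon atom with long, polarisable bonds to carbon should bridge two ring carbons with ease. It concluded that the barrier should be low. It pictured silicon roughly midway between C9 and C5 at the transition state, with both partial bonds stretched beyond a normal single bond. The forecaster mistakenly judged that the two ring positions would be equivalent (C9 is next to the ethyl-bearing C6, while C5 is not), and from that premise it inferred that the transition state should be central. It expected Si8-C9 to be a little shorter than Si8-C5 at that point.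

With that in hand, let us turn to the calculation. Any energy needs its terms, and here the level is ωB97M-V/def2-TZVP//B3LYP-D3(BJ)/def2-SVP in the gas phase and the energies are given in electronic energy with zero-point energy, unless something else is named; a barrier is counted from the reactant at its lowest located minimum.

How high is the step, then? The calculation gives a barrier of 14.0 kcal/mol in electronic energy with zero-point energy above the reactant at its lowest located minimum at ωB97M-V/def2-TZVP//B3LYP-D3(BJ)/def2-SVP in the gas phase. The blind forecast of 15.0 kcal/mol for the barrier in electronic energy with zero-point energy above the reactant at its lowest located minimum at ωB97M-V/def2-TZVP//B3LYP-D3(BJ)/def2-SVP in the gas phase came out 1.0 kcal/mol too high, which counts as a hit.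

Next come the two bonds to silicon, one at a time. The breaking bond runs from Si8-C9 at 1.93 Å at the reactant end of the path to Si8-C9 at 2.19 Å at the transition state. The forecast of 2.25 Å for Si8-C9 came out 0.06 Å too long, which counts as a hit. Seen from the other side of the path, the forming bond runs from Si8-C5 at 1.93 Å at the product end of the path to Si8-C5 at 2.16 Å at the transition state. The forecast of 2.30 Å for Si8-C5 came out 0.14 Å too long, which counts as a hit.

The saddle point carries a single imaginary frequency of 318i cm-1. Si8-C5 makes up 50% of the stretching of the two forming and breaking bonds in the imaginary mode, and Si8-C9 makes up 50% of the stretching of the two forming and breaking bonds in the imaginary mode. Along the path the bonds change in one stage.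

To say how far each bond has come, a measure is needed, and bond orders are Wiberg bond orders in the IAO basis and charges are IAO charges, at B3LYP-D3(BJ)/def2-SVP. Silicon stands between Si8-C5 with a bond order of 0.42 at the transition state and Si8-C9 with a bond order of 0.39. In the ring, the pair bound for double bonds has C9-C6 with a bond order of 1.35 and C2-C3 with a bond order of 1.46. The pair bound for single bonds has C5-C2 with a bond order of 1.33 and C3-C6 with a bond order of 1.40.

How far has each silicon bond come? Si8-C5 stands at 52% of its change in bond order, and Si8-C9 stands at 53% of its change in bond order. The two forming and breaking bonds have made 52% of their change in bond order on average. As to the look of the transition state, the blind forecast that the transition state would be central holds: the saddle point is central.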